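`C/[N:8]=[N+:6](\C)[N-:4]C(=O)C(F)(F)F.CO/[CH:7]=[CH:5]/C>>CO[C@@H:7]1[N:8](C)[N:6](C)[N:4](C(=O)C(F)(F)F)[C@H:5]1C`

`C/[N:8]=[N+:6](\C)[N-:4]C(=O)C(F)(F)F.C/[CH:5]=[CH:7]/CC#N>>C[N:8]1[N:6](C)[N:4](C(=O)C(F)(F)F)[C@H:5](C)[C@H:7]1CC#N`

The pair shown is made of two reactions of a single class: each time, from left to right as drawn, a 1,3-dipolar cycloaddition of an azimine to an alkene.

The same azimine stands on the left-hand side of both reactions, and in both it meets an alkene whose C5 carries a methyl group. The azimine is a chain of three nitrogen atoms: N8 bears a methyl group and is double-bonded to N6, which bears a methyl group and a formal positive charge, while N4 bears the formal negative charge and a trifluoroacetyl group. In the alkene of the methoxy member, as in that of the cyanomethyl member, C7 is double-bonded to C5. The right-hand side of each reaction is one molecule, a five-membered ring of N8, N6, N4, C5 and C7 with no formal charges. Two bonds form, N8-C7 and N4-C5, and they close the ring. N8-N6 and C7-C5 each drop to a single bond, so their double bonds are gone. The one group that is changed stands on C7, an atom whose bonds change, on both sides of the reaction. In the methoxy member, the oxygen atom of the methoxy group is bonded directly to C7, an alkene carbon on the left and a ring carbon on the right. In the cyanomethyl member, a methylene carbon is bonded to C7 and carries the cyano group, which stands one atom away from C7.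

Only the level changes; the reaction energies stay electronic and in the gas phase; the four numbers rest on the structures optimised at B3LYP-D3(BJ)/def2-SVP; both reaction energies are defined alike: the difference between the separate, relaxed molecules of the two sides, with the left-hand side subtracted; which member has the lower, that is the more negative, reaction energy is said only for differences above 1.0 kcal/mol.

At B3LYP-D3(BJ)/def2-SVP the methoxy member shows a reaction energy of -45.6 kcal/mol, the cyanomethyl member one of -45.8 kcal/mol: a difference of 0.2 kcal/mol, too close to call.

At ωB97M-V/def2-TZVP the reaction energy of the methoxy member is -46.9 kcal/mol and that of the cyanomethyl member -45.8 kcal/mol; the two differ by 1.1 kcal/mol, with the methoxy member the lower.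

The cyanomethyl member's reaction energy less the methoxy member's equals the energy of an exchange on paper, in which the cyanomethyl member's reaction runs forwards and the methoxy member's backwards.

As the level changes, the methoxy member's reaction energy shifts by -1.3 kcal/mol, the cyanomethyl member's by 0.0 kcal/mol; with its sign, the difference is -0.2 kcal/mol before and +1.1 kcal/mol after the change, 1.3 kcal/mol apart.

For 289 counted pairs from 214 reactions of the class, a pair's difference changes by a median of 0.8 kcal/mol, against 1.4 kcal/mol for a reaction energy alone, both as sizes; in eight pairs out of ten the change is 1.4 kcal/mol or less; a lower member can be named at B3LYP-D3(BJ)/def2-SVP in 224 pairs: at ωB97M-V/def2-TZVP the same member is lower in 203, the other in none, and the call is too close in 21; this pair is one of the pairs counted for the class.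

On a further pair from this class, no correction is applied: the difference at B3LYP-D3(BJ)/def2-SVP is taken over at ωB97M-V/def2-TZVP, and eight times out of ten that misses by 1.4 kcal/mol or less; the lower member stays the lower in 203 of 224 pairs that can be ranked; one reaction energy alone shifts by 1.4 kcal/mol in the median, more than the 0.8 kcal/mol of a difference but short of double; the counts compare one setting with the other and give no verdict on either level.

This pair's own difference changes by 1.3 kcal/mol between the two settings, within the rule's 1.4 kcal/mol; at B3LYP-D3(BJ)/def2-SVP no lower member can be named, while at ωB97M-V/def2-TZVP the methoxy member lies lower.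

How often such an estimate holds was counted on some computed cases of the class; for further cases it may hold less often.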